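The reactant `[H]/N=[C:3](/OC)[O:1][CH:9]=O` has one carbon, C3, that carries three heteroatoms: the imino nitrogen, a methoxy oxygen and the ester oxygen O1. Through O1 it is tied to the formyl carbon C9, which bears a carbonyl oxygen and the hydrogen H9. The products are `[H]/N=C/OC` and `O=C=O`.

Which bonds must change to get there? C3-O1 breaks, C9-H9 breaks, and C3-H9 forms as the new bond to hydrogen. C9-O1 rises to a double bond in the departing triatomic molecule. The reacting atoms C3, O1, C9 and H9 make a ring of four atoms at the transition state.

What would one expect from the structures alone? The forecaster reasoned that stretching C3-O1 would leave positive character on C3, which the nitrogen and the methoxy group should spread out. It reasoned that the oxygen's departure would be pushed along by the stable molecule being made. The forecaster expected the oxygen to pull away first and the hydrogen to cross only then, so that the path would run in two stages. Within the transfer, the forecaster thought that C9-H9 would have to weaken before C3-H9 could gain strength, since the hydrogen should stay near C9 for much of its way. With the hydrogen partway across and the oxygen largely gone, the transition state was expected to be central. The forecaster judged that the four-membered geometry would keep the barrier high, though it expected the groups on C3 to ease it somewhat.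

Two conventions are needed to follow the path. On the energies, barriers are counted from the minimum at the reactant end of the path; unless something else is named they are given in electronic energy, in the gas phase, at B3LYP-D3(BJ)/def2-SVP. On the electronic measures, the bond orders are of Wiberg's kind, in the IAO basis and the charges are IAO charges.

Where does the top of the path lie, and where do the three bonds stand there? The place to look is the hydrogen between its two carbons and the gap between C3 and O1: 65% into the stretch of the path in which the bonds change, the electronic energy at B3LYP-D3(BJ)/def2-SVP in the gas phase stands at 55.7 kcal/mol above the minimum at the reactant end of the path; C3-H9 is 1.63 Å long (bond order 0.22), C9-H9 is 1.25 Å long (0.61), C3-O1 is 2.12 Å long (0.19). On the location of this point: the blind forecast that the transition state would be central holds: judged by how far the bond changes have come, the transition state is central.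

How high is the climb? For the path itself the calculation gives a barrier in electronic energy above the minimum at the reactant end of the path at B3LYP-D3(BJ)/def2-SVP in the gas phase that comes to 55.7 kcal/mol. A single-point energy on the same geometries yields a barrier in electronic energy above the minimum at the reactant end of the path at ωB97M-V/def2-TZVP//B3LYP-D3(BJ)/def2-SVP in the gas phase that comes to 62.0 kcal/mol. Concerning the height, the blind forecast of 48.0 kcal/mol for the barrier in electronic energy above the minimum at the reactant end of the path at B3LYP-D3(BJ)/def2-SVP in the gas phase was 7.7 kcal/mol too low.

Do the bonds change one after the other? For the oxygen and the new bond to hydrogen, along the path C3-H9 lags behind C3-O1. For the oxygen and the old bond to hydrogen, along the path C9-H9 lags behind C3-O1. As to the two bonds of H9, the blind forecast that C9-H9 would change before C3-H9 along the path has the numbers leaning in its favour: the bond orders at the transition state put C9-H9 ahead, though it does not lead by enough on every measure for a firm call. The forecast that the path would run in two stages does not hold: the path runs in one stage.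

What remains to be looked at near the product end is whether H9 has settled on C3 and how distant O1 has become: 96% into the stretch of the path in which the bonds change, the electronic energy at B3LYP-D3(BJ)/def2-SVP in the gas phase stands at 21.0 kcal/mol above the minimum at the reactant end of the path; C3-H9 is 1.12 Å long (bond order 0.84), C9-H9 is 1.82 Å long (0.06), C3-O1 is 2.23 Å long (0.05).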